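`[CH2:4]=[S+:1][O-:7].O=[N+]([O-])c1ccc([C:5]#[CH:9])cc1`

Start with the ring: at the saddle point the reacting atoms form a ring of five atoms, C4, S1, O7, C5 and C9, and the reaction as drawn shows where each of them comes from: `[CH2:4]=[S+:1][O-:7].O=[N+]([O-])c1ccc([C:5]#[CH:9])cc1>>O=[N+]([O-])c1ccc([C:5]2=[CH:9][CH2:4][S:1][O:7]2)cc1`.

Three of those atoms belong to the first partner, `[CH2:4]=[S+:1][O-:7]`. There the methylene carbon C4 is doubly bonded to the sulfur S1, and S1 is singly bonded to the oxygen O7, with a formal plus on S1 and a formal minus on O7. The other two are the alkyne carbons of the second partner, `[CH:9]#[C:5]c1ccc([N+](=O)[O-])cc1`. C5 carries the benzene ring, C9 carries the terminal hydrogen, and C9-C5 is drawn as a triple bond. The benzene ring has a nitro group opposite the alkyne. None of its atoms is labelled, and it is drawn the same on both sides.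

Three atoms plus two atoms: on the drawing this is a cycloaddition across the alkyne. Now walk round the product, `O=[N+]([O-])c1ccc([C:5]2=[CH:9][CH2:4][S:1][O:7]2)cc1`: from C5 to C9, on to C4, S1 and O7, and back to C5. That makes five ring atoms and one ring double bond, between C5 and C9. Two bonds must form. C4-C9 joins the methylene carbon to the terminal alkyne carbon, and O7-C5 joins the oxygen to the carbon that bears the benzene ring. C4 keeps its two hydrogens and C9 keeps its one, so no hydrogen moves. S1-O7 is drawn as a single bond on both sides. The formal charges on S1 and O7 are absent from the product as drawn, where S1 has just two neighbours, C4 and O7.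

How high is the barrier for this step?

Energies are electronic, at B3LYP-D3(BJ)/def2-SVP; the barrier is counted from the complex of the two partners; each number in a solvent rests on single points at the gas-phase geometries and is set against the gas phase; 0.5 kcal/mol or less counts as about the same.

The calculation gives this ring closure a barrier of 15.8 kcal/mol in the gas phase.

In the conductor-like model acetonitrile lowers the barrier by 0.7 kcal/mol and toluene lowers it by 0.3 kcal/mol: the second counts as about the same as in the gas phase.

In SMD acetonitrile lowers the barrier by 2.0 kcal/mol and toluene lowers it by 1.5 kcal/mol.

The two continuum models part most for acetonitrile: SMD gives a barrier 1.3 kcal/mol lower than the conductor-like model.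

Charges are IAO charges.

The labelled atoms are the methylene carbon C4, the sulfur S1 and the oxygen O7 of the first partner and the alkyne carbons C5 and C9 of the second, and at them C4-C9 and O7-C5 form, C4-S1 drops to a single bond and C9-C5 drops to a double bond.

Signs aside, the labelled atoms bear 0.31 e less charge at the transition state than at the reactant end of the path.

In every 100 steps computed alike whose labelled atoms bear over 0.10 e less charge, signs aside, at the transition state, acetonitrile in the conductor-like model lowers the barrier in 31, raises it in 34 and leaves it about the same in 35: this step belongs to the 31 with the lower barrier; in SMD acetonitrile lowers this step's barrier. B3LYP-D3(BJ)/def2-SVP puts this step's gas-phase barrier too low: on the same geometries ωB97M-V/def2-TZVP gives 23.8 kcal/mol.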